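`C[N:3]=[N+:1]=[N-:6].CC(=O)N(C)[C:4](C)=[CH2:5]`

Two bonds have to be made, N3-C5 and N6-C4, in the step `C[N:3]=[N+:1]=[N-:6].CC(=O)N(C)[C:4](C)=[CH2:5]>>CC(=O)N(C)[C@:4]1(C)[N:6]=[N:1][N:3](C)[CH2:5]1`. Nothing has to break outright, and the drawing asks for more than the new links. C5-C4 drops to a single bond. N3-N1 drops to a single bond too. N1-N6 is drawn double on both sides of the arrow. Who says so? Only the drawing, for now, and the drawing can be checked atom by atom.

In `C[N:3]=[N+:1]=[N-:6]` a methyl group stands on N3, N1 is the centre of the three-nitrogen chain with the formal plus charge, and N6 carries the formal minus charge at the open end. In `CC(=O)N(C)[C:4](C)=[CH2:5]` C5 is a bare methylene end, while C4 bears a methyl group and the nitrogen of the amide. Now check the other side of the arrow: `CC(=O)N(C)[C@:4]1(C)[N:6]=[N:1][N:3](C)[CH2:5]1` holds a ring of five members. Walk round it: N6, N1, N3, C5, C4, and back to N6. The step drawn here, read from left to right, is a 1,3-dipolar cycloaddition of an azide to an alkene.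

From here on each number has to name its terms. Unless something else is named, an energy here is an electronic energy at B3LYP-D3(BJ)/def2-SVP in the gas phase and a barrier is counted from the complex of the two partners. The bond orders are of Wiberg's kind, in the IAO basis and the charges are IAO charges.

Start with the two pairs of atoms that end up bonded, N3 with C5 and N6 with C4. How far apart are they at a point on the way up, and what has that point cost? On the computed path, 25% into the stretch of the path in which the bonds change, the electronic energy at B3LYP-D3(BJ)/def2-SVP in the gas phase stands at 20.3 kcal/mol above the complex of the two partners; N3-C5 is 2.24 Å long (bond order 0.19), N6-C4 is 2.37 Å long (0.16).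

A sceptic asks next about the saddle itself. Where does the transition state lie? The transition state is reached at 41% of the stretch of the path in which the bonds change. How high does that saddle stand? The step meets a barrier that comes to 22.9 kcal/mol above the complex of the two partners, in electronic energy at B3LYP-D3(BJ)/def2-SVP in the gas phase. Right beside it stands a barrier that comes to 26.1 kcal/mol above the complex of the two partners, in electronic energy at ωB97M-V/def2-TZVP//B3LYP-D3(BJ)/def2-SVP in the gas phase. Is this transition state early or late by the bonds themselves? Early or late is judged here by the bond orders: on average the two forming bonds have come 35% of their way at the transition state (early under 40%, late over 60%), which makes it early; the place on the way, in per cent of the stretch, is a second measure. Along the path the bonds change in one stage.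

Back to N3 and C5, and to N6 and C4. What do N3-C5 and N6-C4 look like on the far side of the saddle? On the same path, 75% into the stretch of the path in which the bonds change, the electronic energy at B3LYP-D3(BJ)/def2-SVP in the gas phase stands at 6.2 kcal/mol above the complex of the two partners; N3-C5 is 1.72 Å long (bond order 0.81), N6-C4 is 1.89 Å long (0.69). Mark that at 75% of that stretch the path is not yet at its end: the energy there lies 25.8 kcal/mol above the minimum at the product end of the path. The calculation finds a -19.6 kcal/mol reaction energy between the minima at the two ends of the path, in electronic energy at B3LYP-D3(BJ)/def2-SVP in the gas phase.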